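Both reactions start from `[S-:4][N+:8]#[C:6]c1ccccc1`, which carries a phenyl group on C6 and ends in sulfur at S4. Its partner in the dimethylcarbamoyl member appears in the drawn reaction `c1ccc([C:6]#[N+:8][S-:4])cc1.CN(C)C(=O)[CH:5]=[CH2:7]>>CN(C)C(=O)[C@@H:5]1[S:4][N:8]=[C:6](c2ccccc2)[CH2:7]1`. In the pentafluorophenyl member the partner is `[CH2:7]=[CH:5]c1c(F)c(F)c(F)c(F)c1F`. Each partner is a terminal alkene, with C7 as its methylene end.

Where does the one change sit? The varied group stands directly on C5, an atom that gains a bond: S4-C5 forms there. The other new bond, C6-C7, forms at the neighbouring methylene carbon. Each product is a five-membered ring.

What might the group do to the barrier? The forecaster reasoned that the more electron-poor alkene should have the lower barrier because a dipole of this kind would react fastest with a low empty orbital. The forecaster thought the dimethylcarbamoyl group a weak acceptor. Its nitrogen lone pair should damp the pull of the carbonyl on the double bond. The five fluorines of the other group should lower the alkene's empty orbital considerably. The forecaster thought the ortho fluorines beside the forming S4-C5 bond would offset part of that gain. The forecaster expected the pentafluorophenyl member to have the lower barrier and expected a definite gap between the two.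

What follows is electronic energy at ωB97M-V/def2-TZVP on geometries from B3LYP-D3(BJ)/def2-SVP in the gas phase, with each barrier counted from the separated molecules, wherever nothing else is named. The blind forecast that the pentafluorophenyl member would have the lower barrier does not hold: the barrier in electronic energy above the separated molecules at ωB97M-V/def2-TZVP//B3LYP-D3(BJ)/def2-SVP in the gas phase for the dimethylcarbamoyl member, 4.7 kcal/mol, is lower than that for the pentafluorophenyl member, 6.5 kcal/mol. As for the size of the gap, the blind forecast of 2.0 kcal/mol for the gap by which the pentafluorophenyl member would lie below the other, both barriers taken in electronic energy above the separated molecules at ωB97M-V/def2-TZVP//B3LYP-D3(BJ)/def2-SVP in the gas phase, came out 3.8 kcal/mol too large. Set side by side, the barrier in electronic energy above the separated molecules at ωB97M-V/def2-TZVP//B3LYP-D3(BJ)/def2-SVP in the gas phase of the pentafluorophenyl member lies 1.8 kcal/mol above that of the dimethylcarbamoyl member.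

What do the two transition states look like? The bond orders are of Wiberg's kind, in the IAO basis and the charges are IAO charges, at B3LYP-D3(BJ)/def2-SVP. The transition state is early in both members. The bond to ask about is S4-C5, on the atom that carries the changed group, and then C6-C7. The two members are about the same in the share of its change in bond order that C6-C7 has made, the share of its change in bond order that S4-C5 has made, the charge on C6, the charge on S4 and the charge on C7, all at the transition state.

One reacting atom remains, the carbon that bears the group. The charge on C5 at the transition state of the pentafluorophenyl member, -0.13 e, is more positive than that at the transition state of the dimethylcarbamoyl member, -0.18 e.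

Where does each step end? The reaction energy in electronic energy between the separate, relaxed molecules of the two sides at ωB97M-V/def2-TZVP//B3LYP-D3(BJ)/def2-SVP in the gas phase for the dimethylcarbamoyl member, -53.7 kcal/mol, is lower than that for the pentafluorophenyl member, -50.9 kcal/mol.

A second pair of barriers comes from the method of the geometries: the barrier in electronic energy above the separated molecules at B3LYP-D3(BJ)/def2-SVP in the gas phase for the dimethylcarbamoyl member, -0.1 kcal/mol, is lower than that for the pentafluorophenyl member, 1.5 kcal/mol.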